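A: Here is the step as drawn: `c1cccc(c1)-n1c(C)nc2cc3c(cc12)[C@@H]1CNC[C@H]3[CH2:6]1.c1c2c(ccc1)C([N:7](C2=O)[O:9])=O>>C1NC[C@@H]2c3cc4nc(n(-c5ccccc5)c4cc3[C@H]1[CH:6]2)C.[N:7]1([OH:9])C(=O)c2ccccc2C1=O`.

B: What can be read off the drawing?

A: On the left, C6 carries H6 and links two ring carbons as a one-carbon bridge. The second partner is the phthalimide oxyl, with O9 on N7. On the right, the former H6 is bonded to O9 and C6 has lost it. So C6-H6 breaks and H6-O9 forms.

B: What kind of step is that?

A: This is a hydrogen atom transfer to the phthalimide N-oxyl radical.

B: What would somebody reason from the structures alone?

A: The forecaster was given the structures, the bonds that change, the method and what was asked, and no number. The forecaster reasoned that C6 would gain no activation from its neighbours. It reasoned that a radical orbital at C6 would be unable to overlap with the aromatic ring. It expected no lone-pair help from the ring nitrogen.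

B: And the bridge itself?

A: The forecaster argued that the compressed angle at C6 would resist planarity. It expected the C6-H6 bond to be as strong as an ordinary secondary alkane bond, or stronger. The oxygen-hydrogen bond formed at O9 should be notably weaker. The step should therefore be clearly uphill.

B: What did that mean for the barrier and the transition state?

A: The forecaster thought that soft modes tightening at the transition state would add a little free energy to the electronic barrier. The forecaster reasoned that an uphill step should have a late transition state. It expected a stretched C6-H6 bond and a short H6-O9 bond.

B: How high is it, then?

A: The scale is gas-phase free energy (298 K and 1 atm, low modes treated after Grimme), from the complex of both partners. The neural network potential OrbMol v2 gave the energies and coordinates. The potential imitates ωB97M-V with def2-TZVPD. A small network taught on like steps at the potential's target DFT level adjusted the electronic energies and left the geometries unchanged. The step carries an activation barrier of 22.1 kcal/mol. The blind guess of 23.0 kcal/mol for the barrier ended up 0.9 kcal/mol too high. A single conformer and arrangement of the partners was followed, and a lower one is not ruled out.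

B: And the energy of the whole step?

A: That comes to a 17.9 kcal/mol reaction energy, between the path's two minima, where the products stay together as one complex.

B: What do the structures show on the imide side?

A: The optimised structures have N7-O9 of length 1.25 Å at the path's start, N7-O9 at 1.33 Å at the saddle and N7-O9 at 1.36 Å at the product end of the path.

B: Now the bond that breaks.

A: The calculation yields C6-H6 measuring 1.09 Å at the path's reactant end and C6-H6 at 1.34 Å in the transition state. The forecast of 1.36 Å for C6-H6 proved 0.02 Å too long.

B: And the one that forms?

A: The computed structures give H6-O9 of length 0.99 Å at the product end and H6-O9 at 1.18 Å at the saddle. The guess of 1.18 Å for H6-O9 came out right to the printed digit. Thermal terms stem from the uncorrected potential.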